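`CC(=O)O[C:6]1=[CH:7][CH:5]=[CH:8][C@H:9]1[SiH:2](C)C`

The dimethylsilyl group sits on C9, through Si2, and C9 also carries one hydrogen. It is the one saturated carbon of a five-membered ring. One ring neighbour of C9 is C6, which carries the acetoxy group through its oxygen. The other ring neighbour is C8, which carries a hydrogen and nothing else. Si2 holds two methyl groups and a hydrogen of its own, and these stay on it throughout. The step as drawn: `CC(=O)O[C:6]1=[CH:7][CH:5]=[CH:8][C@H:9]1[SiH:2](C)C>>CC(=O)O[C:6]1=[CH:9][C@H:8]([SiH:2](C)C)[CH:5]=[CH:7]1`.

On the left the diene runs C6, C7, C5, C8, and C9 closes the ring by bonding to both ends of it. On the right the saturated carbon is C8, which holds Si2 and its hydrogen. The diene there runs C9, C6, C7, C5, and C8 closes the ring by bonding to both ends of it. C9 and C6 now share one double bond, and C5 and C7 share the other.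

Nothing enters or leaves: left and right are isomers, and each ring hydrogen stays on its own carbon. Silicon changes carbon, from C9 to its neighbour C8, and the two double bonds change places with it. The acetoxy group stays on C6 on both sides, but C6 goes from an end of the diene to an inner position. The carbon bearing silicon is bonded to C6 on the left and is not bonded to C6 on the right. The drawn stereocentre passes from C9 to C8.

No structure was relaxed in a solvent: each number there rests on single points at the gas-phase geometries and is set against the gas phase; energies are electronic, at B3LYP-D3(BJ)/def2-SVP, the barrier counted from the minimum at the reactant end of the path; 0.5 kcal/mol or less counts as about the same.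

In the calculation the shift of Si2 from C9 to C8 has a barrier of 15.4 kcal/mol in the gas phase.

In the conductor-like model acetonitrile lowers the barrier by 0.4 kcal/mol and toluene lowers it by 0.2 kcal/mol: both count as about the same as in the gas phase.

In SMD acetonitrile lowers the barrier by 0.2 kcal/mol and toluene raises it by 0.2 kcal/mol: both count as about the same as in the gas phase.

The conductor-like model and SMD lie within 0.5 kcal/mol of each other in the barrier, for each solvent.

The charges are IAO charges.

The labelled atoms are the five ring carbons C5, C6, C7, C8 and C9 and the silicon Si2, and at them Si2-C8 forms, Si2-C9 breaks, C9-C6 and C5-C7 each rise to a double bond, and C8-C5 and C7-C6 each drop to a single bond.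

The labelled atoms bear about as much charge, whatever its sign, at the transition state as at the reactant end of the path.

In every 100 steps computed alike whose labelled atoms bear about as much charge, signs aside, at the transition state, acetonitrile in the conductor-like model lowers the barrier in 48, raises it in 17 and leaves it about the same in 35: this step belongs to the 35 with about the same barrier; in SMD acetonitrile leaves this step's barrier about the same.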